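How much does it cost an aryl radical to reach across to an allyl group on its own molecule, and what comes out of it?

Here is the step as drawn: `COc1cc(c(c(c1Cl)-c1ccc2c(cnc(n2)Nc2c(cc([c:6]c2N(C[CH:8]=[CH2:2])C(C=C)=O)S(C)(=O)=O)C)c1)Cl)OC>>Clc1c(-c2cc3c(nc(nc3)Nc3c4N(C(=O)C=C)C[CH:8][CH2:2][c:6]4c(S(=O)(C)=O)cc3C)cc2)c(Cl)c(cc1OC)OC`. The reaction is a six-membered ring closure by an aryl radical on an allyl group.

In the reactant the open valence sits on C6, a carbon of the benzene ring. One neighbour of C6 carries the methylsulfonyl group. The other neighbour carries a nitrogen, and that nitrogen holds both the acryloyl group and the allyl chain. The double bond of that chain joins C8 and C2, with C2 as the methylene end. The bond C2-C6 forms in this step, and C2-C8 becomes single. In the product the open valence stands on C8, inside the new ring. The acryloyl double bond is drawn unchanged on both sides.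

Two things are open at the transition state. How far apart are C2 and C6 there? And how much has the alkene stretched?

The optimised structure shows C2-C6 at 2.41 Å in the transition structure, and the same pair of atoms shows a C2-C6 length of 1.51 Å at the end of the path. The alkene bond appears as C2-C8 at 1.32 Å at the path's start, C2-C8 at 1.34 Å in the transition structure and C2-C8 at 1.49 Å at the product end.

Now the energy: how high is the climb, and where does the step finish?

Both geometries and energies were computed with the neural network potential OrbMol v2. Throughout, barriers count from the path's first minimum, as gas-phase free energy (1 atm, 298 K, low modes after Grimme). The calculation gives the ring closure a 2.2 kcal/mol barrier. The step as a whole comes with a reaction energy of -38.3 kcal/mol from start to end of the path. The path started from one starting conformer. The potential imitates ωB97M-V with def2-TZVPD.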